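`N#Cc1cccc(/[C:4](=[CH:9]/[CH:8]=[CH2:3])[CH:1]=[CH2:7])c1>>N#Cc1cccc([C:4]2=[CH:1][CH2:7][CH2:3][CH:8]=[CH:9]2)c1`

`Br/[C:4](=[CH:9]/[CH:8]=[CH2:3])[CH:1]=[CH2:7]>>Br[C:4]1=[CH:1][CH2:7][CH2:3][CH:8]=[CH:9]1`

Each of the two reactions drawn here, read from left to right, is a 6 pi electrocyclic ring closure.

In the 3-cyanophenyl member and the bromo member alike, the reacting frame is the same open chain of six carbons, running C7, C1, C4, C9, C8, C3, with double bonds drawn at C1-C7, C9-C4 and C3-C8. Its two ends, C3 and C7, are methylene carbons. In both reactions one new bond closes between those ends, C3-C7, and no bond of the chain breaks. C1-C7, C3-C8 and C9-C4 each drop to a single bond, and C8-C9 and C4-C1 each rise to a double bond. Each product is a six-membered carbon ring with two double bonds. Those double bonds stand at C4-C1 and C8-C9, and C3 and C7 are now neighbouring methylene carbons.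

One group differs. The 3-cyanophenyl member carries a benzene ring bearing a cyano group on C4; the bromo member carries a bromine atom on that same carbon. C4 is an inner carbon of the chain and neither end of the new bond: it stands two bonds from C7 and three from C3. In each product the group stays on C4.

A barrier means, for both members, the height above the reactant at its lowest located minimum; which barrier is the lower is said only for gaps over 1.0 kcal/mol; the energies at both levels rest on the geometries optimised at B3LYP-D3(BJ)/def2-SVP; all barriers here are electronic energies in the gas phase.

At B3LYP-D3(BJ)/def2-SVP the calculation gives 26.6 kcal/mol for the 3-cyanophenyl member and 27.7 kcal/mol for the bromo member; the gap is 1.1 kcal/mol, and the lower barrier is the 3-cyanophenyl member's.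

At ωB97M-V/def2-TZVP, the 3-cyanophenyl member has a barrier of 29.2 kcal/mol and the bromo member one of 29.8 kcal/mol; at 0.6 kcal/mol apart the two are too close to call.

With the change of level the 3-cyanophenyl member's barrier moves by +2.6 kcal/mol and the bromo member's by +2.1 kcal/mol; with its sign, as the bromo member's barrier less the 3-cyanophenyl member's, the gap reads +1.1 kcal/mol and then +0.6 kcal/mol: a move of 0.5 kcal/mol.

Taking the counted pairs of the class together, 108 pairs of 88 reactions, a single barrier moves by a median of 2.4 kcal/mol, the gap of a pair by a median of 0.7 kcal/mol, signs left aside; eight of ten gaps keep within 1.4 kcal/mol; of the 74 pairs whose gap is called at B3LYP-D3(BJ)/def2-SVP, the order is kept at ωB97M-V/def2-TZVP by 47, turned round by none and too close to call for 27; this pair is one of those counted.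

When a further pair of the class is taken up, the gap at B3LYP-D3(BJ)/def2-SVP carries over to ωB97M-V/def2-TZVP as it is, within 1.4 kcal/mol in eight cases of ten; against a gap's 0.7 kcal/mol, a barrier's own median move is 2.4 kcal/mol: twice as much or more; what is counted is how the change of level carries through a pair, not the error of either level.

With 0.5 kcal/mol, the move of this pair's gap lies within the 1.4 kcal/mol that eight of ten keep; the pair's order, called at B3LYP-D3(BJ)/def2-SVP, comes too close to call at ωB97M-V/def2-TZVP.

How often such an estimate holds was counted on some computed cases of the class; for further cases it may hold less often.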